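The bonds to be made and broken go by their atom labels in `N=[C:6]=[CH2:9].C[N:5](N)[C:8]#N>>[H]/N=[C:6](/[CH2:9][C:8]#N)[N:5](C)N`. A class here gathers steps in which the same bonds change; in this step a carbon-carbon bond forms, a carbon-nitrogen bond forms, a carbon-nitrogen bond breaks and a carbon-carbon double bond becomes a single bond; its fellow members are steps that start from two molecules, from a public data set, recomputed here. For the class it counts which bonds change and which of them share an atom, nothing else in the molecules; no member has more than 10 non-hydrogen atoms.

One molecule is the parent ketenimine. Its central carbon, C6, is doubly bonded on one side to a nitrogen that carries a hydrogen and on the other side to C9, a methylene carbon with two hydrogens. The other molecule is a cyanamide. Its nitrogen N5 carries a methyl group, an amino group and a cyano group, and C8 is the carbon of that cyano group. Two bonds form: C9-C8 joins the methylene carbon to the cyano carbon, and N5-C6 joins the three-substituted nitrogen to the central carbon of the ketenimine. One bond breaks: N5-C8, which takes the cyano group off N5. C9-C6 drops to a single bond. At the saddle point the reacting atoms N5, C6, C9 and C8 form a ring of four atoms. New in the product are a cyanomethyl arm on C6, made of C9 and the cyano group, and the methyl-and-amino nitrogen N5 as the third substituent of C6, beside the imine nitrogen.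

Geometries from B3LYP-D3(BJ)/def2-SVP; on them electronic energies in the gas phase, barriers from the separated molecules. +4.6 kcal/mol: by so much this step's barrier moves from B3LYP-D3(BJ)/def2-SVP, 41.4 kcal/mol, to ωB97M-V/def2-TZVP, 46.0 kcal/mol. Over 217 steps of the class, computed alike, that change has a median of +3.7 kcal/mol; its middle eight tenths run from +2.1 kcal/mol to +5.5 kcal/mol: this step lies inside that span. For a next step computed alike expect the barrier at ωB97M-V/def2-TZVP within 1.8 kcal/mol of its barrier at B3LYP-D3(BJ)/def2-SVP plus the class's median: of the steps counted, eight of ten or more bear that out. If nothing is added, this step's barrier at B3LYP-D3(BJ)/def2-SVP is 4.6 kcal/mol off the one at ωB97M-V/def2-TZVP; the class's median added gives a sum of 45.1 kcal/mol, 0.9 kcal/mol away: within the allowance. This step is itself among the 217 steps counted.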